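`CC(C)/[CH:5]=[N+:2]1/CCC(=O)[N-:3]1.C[N:8]=[CH2:1]`

Notes for later, on this one saddle point. In the dipole, C5 carries an isopropyl group and a hydrogen, and it is double-bonded to N2, the positive nitrogen of a five-membered ring. N3, the negative nitrogen of that ring, is bonded to N2 and to the carbonyl carbon. The partner imine has a methyl group on N8 and a plain methylene end, C1. The step as drawn: `CC(C)/[CH:5]=[N+:2]1/CCC(=O)[N-:3]1.C[N:8]=[CH2:1]>>CC(C)[C@@H:5]1[N:2]2CCC(=O)[N:3]2[CH2:1][N:8]1C`. The step drawn here, read from left to right, is a 1,3-dipolar cycloaddition of an azomethine imine to an imine.

Reading the two sides: C5-N8 forms and N3-C1 forms. C5-N2 drops to a single bond, and N8-C1 drops to a single bond. The new ring of the product holds C5, N2, N3, C1 and N8, five atoms. The saddle point has the endo shape, and it and the minima on both sides were optimised at B3LYP-D3(BJ)/def2-SVP. Every other level here is a single point on those geometries.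

Two questions to keep in view. How high is the barrier at the level of the geometries? How far from that number does each other level stand?

What follows is electronic energy at B3LYP-D3(BJ)/def2-SVP in the gas phase, with each barrier counted from the separated molecules, wherever nothing else is named. The calculation puts the step at a barrier that comes to 4.1 kcal/mol above the separated molecules, in electronic energy at B3LYP-D3(BJ)/def2-SVP in the gas phase. Beside it stands a -32.3 kcal/mol reaction energy between the separate, relaxed molecules of the two sides, in electronic energy at B3LYP-D3(BJ)/def2-SVP in the gas phase.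

Now a change of basis set. This single point yields a barrier that comes to 9.3 kcal/mol above the separated molecules, in electronic energy at B3LYP-D3(BJ)/def2-TZVP//B3LYP-D3(BJ)/def2-SVP in the gas phase. The two sides come with a -22.8 kcal/mol reaction energy between the separate, relaxed molecules of the two sides, in electronic energy at B3LYP-D3(BJ)/def2-TZVP//B3LYP-D3(BJ)/def2-SVP in the gas phase. From B3LYP-D3(BJ)/def2-SVP to B3LYP-D3(BJ)/def2-TZVP//B3LYP-D3(BJ)/def2-SVP the barrier, counted from the separated molecules, rises by 5.2 kcal/mol; both barriers are in electronic energy in the gas phase.

On to the next basis set. Here the step has a barrier that comes to 4.9 kcal/mol above the separated molecules, in electronic energy at B3LYP-D3(BJ)/6-31G(d)//B3LYP-D3(BJ)/def2-SVP in the gas phase. Its partner number is a -30.1 kcal/mol reaction energy between the separate, relaxed molecules of the two sides, in electronic energy at B3LYP-D3(BJ)/6-31G(d)//B3LYP-D3(BJ)/def2-SVP in the gas phase. From B3LYP-D3(BJ)/def2-SVP to B3LYP-D3(BJ)/6-31G(d)//B3LYP-D3(BJ)/def2-SVP the barrier, counted from the separated molecules, moves by 0.8 kcal/mol: the two values count as about the same; both barriers are in electronic energy in the gas phase.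

Then another single point on the saddle point yields a barrier that comes to 14.1 kcal/mol above the separated molecules, in electronic energy at B3LYP/6-31G(d)//B3LYP-D3(BJ)/def2-SVP in the gas phase. For the two sides there is a -20.8 kcal/mol reaction energy between the separate, relaxed molecules of the two sides, in electronic energy at B3LYP/6-31G(d)//B3LYP-D3(BJ)/def2-SVP in the gas phase. From B3LYP-D3(BJ)/def2-SVP to B3LYP/6-31G(d)//B3LYP-D3(BJ)/def2-SVP the barrier, counted from the separated molecules, rises by 10.0 kcal/mol; both barriers are in electronic energy in the gas phase.

Two further levels remain, each with a functional of its own. With PBE0-D3(BJ)/def2-TZVP the step has a barrier that comes to 6.8 kcal/mol above the separated molecules, in electronic energy at PBE0-D3(BJ)/def2-TZVP//B3LYP-D3(BJ)/def2-SVP in the gas phase. The two sides carry a -33.0 kcal/mol reaction energy between the separate, relaxed molecules of the two sides, in electronic energy at PBE0-D3(BJ)/def2-TZVP//B3LYP-D3(BJ)/def2-SVP in the gas phase. From B3LYP-D3(BJ)/def2-SVP to PBE0-D3(BJ)/def2-TZVP//B3LYP-D3(BJ)/def2-SVP the barrier, counted from the separated molecules, rises by 2.7 kcal/mol; both barriers are in electronic energy in the gas phase.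

Last on my list, the step has a barrier that comes to 4.9 kcal/mol above the separated molecules, in electronic energy at ωB97X-D/def2-SVP//B3LYP-D3(BJ)/def2-SVP in the gas phase. With it goes a -41.4 kcal/mol reaction energy between the separate, relaxed molecules of the two sides, in electronic energy at ωB97X-D/def2-SVP//B3LYP-D3(BJ)/def2-SVP in the gas phase. From B3LYP-D3(BJ)/def2-SVP to ωB97X-D/def2-SVP//B3LYP-D3(BJ)/def2-SVP the barrier, counted from the separated molecules, moves by 0.8 kcal/mol: the two values count as about the same; both barriers are in electronic energy in the gas phase.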